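`[Rh+2:6]<-1<-2<-3<-4([O:2]C(=[O:5])C)(<-[cH]5[cH-]1[cH]2[cH]3[cH]45)<-[n:4]1c2c(cc(Cl)cc2)cc(CCCO)c1-c1[cH:3]cco1`

Both sides of this step keep the chloroquinoline with its hydroxypropyl chain, the furan on the carbon beside N4, and N4 on Rh6. Here is the step: `[Rh+2:6]<-1<-2<-3<-4([O:2]C(=[O:5])C)(<-[cH]5[cH-]1[cH]2[cH]3[cH]45)<-[n:4]1c2c(cc(Cl)cc2)cc(CCCO)c1-c1[cH:3]cco1>>[Rh+2:6]<-1<-2<-3<-45(<-[cH]6[cH]1[cH-]2[cH]3[cH]64)(<-[O:2]=C(C)[OH:5])<-[n:4]1c2c(cc(Cl)cc2)cc(CCCO)c1-c1[c:3]5cco1`

The step is a carbon-hydrogen cleavage at rhodium in which a bound carboxylate takes the hydrogen. Arrows in the drawing mark atoms through which ligands lend electrons to the metal, and neighbouring carbons with arrows are held side-on as one unit. Both geometries and energies rest on OrbMol v2 (a neural network potential). In the starting complex Rh6 carries cyclopentadienyl and acetate. The chloro group sits on the benzo ring of the quinoline, and the hydroxypropyl chain sits on the pyridine ring, next to the carbon that carries the furan. These groups, the furan oxygen and the terminal hydroxyl carry no label and stay out of the change. C3 is the furan carbon beside the one joined to the quinoline, and H3 is its hydrogen. O2 is the acetate oxygen on Rh6, and O5 is its partner on the same carboxyl carbon. By the drawing, Rh6-C3 and H3-O5 form, and C3-H3 breaks. At the end, Rh6 sits in a new ring that runs through N4, the carbons joining quinoline and furan, and C3, and the acetic acid stays on the metal through O2.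

Is C3 already touching the metal before the hydrogen leaves? The drawing leaves it out, but at the start C3 is in contact with Rh6. What is the overall charge, and does anything pair with it? The complex holds one positive charge, and no counterion was included. Which form of the acetate counts as the start? The start is the form with one carboxylate arm free, and the cost of reaching it from the chelate is left out.

Now the shape. How far has the hydrogen travelled at the transition state? At the start C3-H3 is 1.08 Å, at the saddle point 1.29 Å. At the saddle point H3-O5 is 1.34 Å, at the end 0.98 Å. The angle C3-H3-O5 measures 174° in the transition state. How far along is the new metal-carbon contact? At the transition state Rh6-C3 measures 2.17 Å; it is 2.47 Å at the start and 2.01 Å at the end. What happens to the atoms that hold on to the metal throughout? At the start Rh6-N4 is 2.07 Å, at the transition state 2.11 Å, at the end 2.12 Å. Rh6-O2 is 2.03 Å at the start, 2.07 Å in the transition structure and 2.14 Å at the end. The angle O2-Rh6-C3 measures 98° in the transition structure.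

Now the energies. OrbMol v2 approximates ωB97M-V/def2-TZVPD; a small network taught at that level on similar steps corrected the electronic energies. Zero-point energy is left out of the electronic energies, while a hydrogen moves in this step. Values are gas-phase electronic energy, measured from the starting form. This step has a 7.1 kcal/mol barrier. The path was traced from one initial conformer. The step ends 10.8 kcal/mol below its start. The same saddle point gives a barrier of 17.9 kcal/mol for the way back. Only this step of the cycle was calculated.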